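Which groups sit on the reacting atoms? The first molecule, `C[c:11]1[n:6][cH:3][cH:2][n:5][n:10]1`, is a six-membered ring of three nitrogens and three carbons. In that ring, C11 carries a methyl group and stands between N6 and N10, and C2 carries a hydrogen and stands between C3 and N5. In the second molecule, `CS[C:7](C)=[CH2:9]`, C7 carries a methyl group and a methylthio group, and C9 is a methylene end joined to C7 by a double bond.

What does the whole step look like as drawn? The two molecules combine into one product: `C[c:11]1[n:6][cH:3][cH:2][n:5][n:10]1.CS[C:7](C)=[CH2:9]>>CS[C@@:7]1(C)[C@:11]2(C)[N:6]=[CH:3][C@@H:2]([N:5]=[N:10]2)[CH2:9]1`.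

The step drawn here, read from left to right, is a Diels-Alder reaction of an azine with an alkene.

Which bonds are new, and which are gone? The product side has two new bonds, C11-C7 and C2-C9, and no bond is lost outright. C7-C9 drops to a single bond. Each of N10-N5 and N6-C3 rises to a double bond. Each of C11-N10, C11-N6, N5-C2 and C3-C2 drops to a single bond.

What is the product? It is the bicyclic molecule `CS[C@@:7]1(C)[C@:11]2(C)[N:6]=[CH:3][C@@H:2]([N:5]=[N:10]2)[CH2:9]1`, with C11 and C2 as its bridgeheads. Three bridges of two atoms each link them: N6 and C3, N10 and N5, C7 and C9.

The geometries come from B3LYP-D3(BJ)/def2-SVP and stay the same at both levels; by reaction energy is meant the difference between the separate, relaxed molecules of the two sides; the comparison is of electronic energies in the gas phase. This step's reaction energy is -9.3 kcal/mol at M06-2X/def2-TZVP and -12.8 kcal/mol at ωB97M-V/def2-TZVP, a shift of -3.5 kcal/mol. Over 586 counted steps of this class, the median shift is -3.1 kcal/mol, with eight of ten between -3.7 kcal/mol and -2.6 kcal/mol; among those counted, this step lies inside that span. Given a further step of the class, take 3.1 kcal/mol off the value at M06-2X/def2-TZVP, and the result estimates its reaction energy at ωB97M-V/def2-TZVP; the margin is 0.6 kcal/mol, that span's farthest reach from its median; such a margin covers the move from one level to the other and says nothing of the error left at the second. Applied to this step, the rule turns -9.3 kcal/mol into -12.4 kcal/mol (less 3.1 kcal/mol); the calculation at ωB97M-V/def2-TZVP has -12.8 kcal/mol; the difference, 0.4 kcal/mol, is inside the margin.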